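Start with what sits on the reacting atoms in `FC(F)/[C:9](=[CH:8]\COC[CH:3]=[CH2:5])[CH:7]=[CH2:1]>>FC(F)[C:9]1=[CH:7][CH2:1][CH2:5][C@@H:3]2COC[C@@H:8]21`. C9 carries a difluoromethyl group and stands between C7 and C8. C8 carries a methylene group that runs through an oxygen and a second methylene group to C3. C1 and C5 are bare methylene ends.

The step drawn here, read from left to right, is an intramolecular Diels-Alder reaction.

Which bonds must change? C8-C3 forms and C1-C5 forms. C9-C7 rises to a double bond. C8-C9 drops to a single bond, C7-C1 drops to a single bond, and C3-C5 drops to a single bond. The product holds a six-membered carbon ring fused to a five-membered ring with the oxygen in it.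

What barrier would you expect from these structures? The forecaster reasoned that neither partner was strongly activated. It thought the difluoromethyl group should do little to narrow the frontier-orbital gap. The forecaster expected the short tether to hold the reacting ends close, which should set the barrier a little below that of a plain reaction between two separate molecules. It reasoned that bending the tether and holding the diene s-cis would push the barrier back up slightly. And the energy of the whole step? The forecaster reasoned that exchanging two pi bonds for two sigma bonds should make the step strongly exothermic. It expected eclipsing in the cis-fused framework to trim that gain.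

One convention comes in here: energies are given in electronic energy at ωB97M-V/def2-TZVP//B3LYP-D3(BJ)/def2-SVP in the gas phase and a barrier is counted from the reactant at its lowest located minimum, unless something else is named.

So how high is the climb? The calculation finds a barrier that comes to 23.5 kcal/mol above the reactant at its lowest located minimum, in electronic energy at ωB97M-V/def2-TZVP//B3LYP-D3(BJ)/def2-SVP in the gas phase. The blind forecast of 26.0 kcal/mol for the barrier in electronic energy above the reactant at its lowest located minimum at ωB97M-V/def2-TZVP//B3LYP-D3(BJ)/def2-SVP in the gas phase was 2.5 kcal/mol too high.

From where do you count? The minimum at the reactant end of the path is a starting point of its own, and from there the path has a barrier that comes to 23.0 kcal/mol above the minimum at the reactant end of the path, in electronic energy at ωB97M-V/def2-TZVP//B3LYP-D3(BJ)/def2-SVP in the gas phase.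

What happens on the same geometries with other levels? On the geometries optimised at B3LYP-D3(BJ)/def2-SVP, the saddle point's and those of the minima on both sides, the barrier in electronic energy above the reactant at its lowest located minimum in the gas phase comes to 19.9 kcal/mol at B3LYP-D3(BJ)/def2-SVP, 22.4 kcal/mol at M06-2X/6-311+G(d,p), 17.6 kcal/mol at PBE0-D3(BJ)/def2-SVP, 24.1 kcal/mol at ωB97X-D/6-311+G(d,p) and 23.5 kcal/mol at ωB97M-V/def2-TZVP.

Now compare each level with the one that supplied the geometries. From B3LYP-D3(BJ)/def2-SVP to M06-2X/6-311+G(d,p)//B3LYP-D3(BJ)/def2-SVP the barrier, counted from the reactant at its lowest located minimum, rises by 2.5 kcal/mol; both barriers are in electronic energy in the gas phase. Next, from B3LYP-D3(BJ)/def2-SVP to PBE0-D3(BJ)/def2-SVP//B3LYP-D3(BJ)/def2-SVP the barrier, counted from the reactant at its lowest located minimum, falls by 2.3 kcal/mol; both barriers are in electronic energy in the gas phase. Then, from B3LYP-D3(BJ)/def2-SVP to ωB97X-D/6-311+G(d,p)//B3LYP-D3(BJ)/def2-SVP the barrier, counted from the reactant at its lowest located minimum, rises by 4.2 kcal/mol; both barriers are in electronic energy in the gas phase.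

Where does the step lead? The calculation arrives at a -45.0 kcal/mol reaction energy between the reactant and the product, each at its lowest located minimum, in electronic energy at ωB97M-V/def2-TZVP//B3LYP-D3(BJ)/def2-SVP in the gas phase. The blind forecast of -36.0 kcal/mol for the reaction energy in electronic energy between the reactant and the product, each at its lowest located minimum at ωB97M-V/def2-TZVP//B3LYP-D3(BJ)/def2-SVP in the gas phase was 9.0 kcal/mol too high. The path has a -40.8 kcal/mol reaction energy between the minima at the two ends of the path, in electronic energy at ωB97M-V/def2-TZVP//B3LYP-D3(BJ)/def2-SVP in the gas phase. The geometries' own level has a -37.4 kcal/mol reaction energy between the minima at the two ends of the path, in electronic energy at B3LYP-D3(BJ)/def2-SVP in the gas phase.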